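Where along its path does the saddle point of the step `O=c1o[cH:9][cH:8][cH:2][cH:7]1.COB(OC)[CH:3]=[CH2:5]>>COB(OC)[C@H:3]1[C@@H:7]2C(=O)O[C@@H:9]([CH:8]=[CH:2]2)[CH2:5]1` lie, and where does that place it among the steps of its class?

The bonds to be made are C7-C3 and C9-C5. C7-C2 drops to a single bond, C8-C9 drops to a single bond and C3-C5 drops to a single bond, while C2-C8 rises to a double bond. As drawn, from left to right, this step is a Diels-Alder reaction of a 2-pyrone with an alkene.

The pyrone `O=c1o[cH:9][cH:8][cH:2][cH:7]1` is a six-membered ring of five carbons and one oxygen. Going round it from the unlabelled carbonyl carbon, one meets C7, C2, C8, C9 and then the ring oxygen, which closes back onto the carbonyl carbon. The four labelled carbons are the diene: drawn with alternating bonds, C7-C2 and C8-C9 are its double bonds and C2-C8 is the single bond between them. Each of the four carries one hydrogen. The two ends of the diene differ in their neighbours: C7 is bonded to the carbonyl carbon of the ring's ester group, and C9 to the ring oxygen of that same ester group.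

The alkene `COB(OC)[CH:3]=[CH2:5]` has two carbons joined by the double bond C3-C5. C3 carries one hydrogen and a boron atom, and that boron carries two methoxy groups. C5 is a methylene end that bears only its two hydrogens.

The new bonds pair the ends in one particular way: the boron-bearing carbon C3 joins C7, beside the carbonyl carbon, and the methylene carbon C5 joins C9, beside the ring oxygen. The result is the product `COB(OC)[C@H:3]1[C@@H:7]2C(=O)O[C@@H:9]([CH:8]=[CH:2]2)[CH2:5]1`. In it C7 and C9 are the two bridgeheads, each with one hydrogen, and three bridges of two atoms each link them: the carbonyl carbon with the ring oxygen, C2 with C8, and C3 with C5. C3 keeps the boron atom with its two methoxy groups, and C5 is now a methylene group of the ring.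

Counted from the complex of the two partners, the energies are electronic, at B3LYP-D3(BJ)/def2-SVP in the gas phase; how far a bond has come is measured by the share made of its change in Wiberg bond order from end to end of the path. 20.2 kcal/mol up to the saddle point, -15.0 kcal/mol from end to end of the path. The saddle point has C7-C3 at 2.40 Å (bond order 0.29) and C9-C5 at 2.03 Å (bond order 0.48). 40%: so far, on the mean, the two forming bonds have come at the saddle point; over 181 steps of the class, computed alike, the median is 40%, and the middle eight tenths run from 37% to 43%: this step lies inside that span. Of these steps the half with a reaction energy of -14.4 kcal/mol or under has its saddle points at a median of 40%, the other half at 41%: within a point of each other: in this class the two halves do not part; this step is of the more downhill half. Its class beside two others computed alike, in the order of their median reaction energies; each gives that median and the median of how far the bonds have come at the saddle points: a reduction of a carbonyl group by a borane (hydride from boron to carbon), 156 steps: -41.2 kcal/mol, 31%; this step's class, 181 steps: -14.4 kcal/mol, 40%; a loss of carbon dioxide from a 1,3,4-oxathiazol-2-one to a nitrile sulfide, 237 steps: +8.3 kcal/mol, 62%. On a next step of this step's class allow for 3 points to either side of the class's median: eight of ten or more of its steps lie within that. On the same geometries the more reliable ωB97M-V/def2-TZVP gives this step a reaction energy of -22.1 kcal/mol. At ωB97M-V/def2-TZVP the median reaction energy for this step's class would be about -21 kcal/mol in place of -14.4 kcal/mol. At ωB97M-V/def2-TZVP the median reaction energy for the loss of carbon dioxide from a 1,3,4-oxathiazol-2-one to a nitrile sulfide would be about +17 kcal/mol in place of +8.3 kcal/mol.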